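`C[C:6](=O)[O:8]/[CH:5]=[CH:1]\[C:2](c1ccccn1)=[O:7]>>C[C:6](=O)[O:7]/[C:2](c1ccccn1)=[CH:1]\[CH:5]=[O:8]`

`COc1ccc([C:2](=[O:7])/[CH:1]=[CH:5]\[O:8][C:6](C)=O)cc1>>COc1ccc(/[C:2]([O:7][C:6](C)=O)=[CH:1]/[CH:5]=[O:8])cc1`

Read from left to right, both reactions drawn here are of one class: each is a 1,5-shift of an acyl group between the two oxygens of an enol ester of a 1,3-dicarbonyl compound.

Both substrates share one skeleton: an acetyl group on O8, O8 on the alkene carbon C5, C5 doubly bonded to C1, and C1 joined to the ketone carbon C2, which carries O7. The three-carbon chain C5, C1, C2 has an oxygen at each end, and the acetyl group sits on one of them. In the 2-pyridyl member and the 4-methoxyphenyl member alike, O7-C6 forms and O8-C6 breaks, which hands the acetyl group from one end oxygen to the other. The bonds of the chain rearrange in the same step: C2-C1 rises to a double bond, C5-O8 rises to a double bond, O7-C2 drops to a single bond and C1-C5 drops to a single bond. The one thing changed is the group on C2. In the 2-pyridyl member it is a pyridine ring, bonded through the carbon next to the ring nitrogen. In the 4-methoxyphenyl member it is a benzene ring with a methoxy group opposite the point of attachment. The varied group therefore sits directly on a carbon of the reacting chain: C2 has both its bonds to O7 and C1 changing order, and it stands next to O7, the oxygen that takes up the acetyl group. Each product is again an enol ester: O7 carries the acetyl group, C2 carries O7 and the ring group, and C5 with O8 is now an aldehyde.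

Gaps of 1.0 kcal/mol or less are left uncalled; both kinds of energy rest on the geometries computed at B3LYP-D3(BJ)/def2-SVP, and the harmonic frequencies are computed there too; the level B3LYP-D3(BJ)/def2-SVP and the gas phase hold for every barrier here; the zero of both barriers is the reactant at its lowest located minimum; the free energies are for 298.15 K, each molecule taken as an ideal gas at 1 atm. The barriers in electronic energy are 14.4 kcal/mol for the 2-pyridyl member and 12.8 kcal/mol for the 4-methoxyphenyl member; between the two lies a gap of 1.6 kcal/mol, the 4-methoxyphenyl member being the lower. In free energy the barrier is 15.8 kcal/mol for the 2-pyridyl member and 14.1 kcal/mol for the 4-methoxyphenyl member; between the two lies a gap of 1.7 kcal/mol, the 4-methoxyphenyl member being the lower. Going from electronic energy to free energy, the barrier of the 2-pyridyl member moves by +1.4 kcal/mol, that of the 4-methoxyphenyl member by +1.3 kcal/mol; taken as the 4-methoxyphenyl member's barrier less the 2-pyridyl member's, the gap is -1.6 kcal/mol in electronic energy and -1.7 kcal/mol in free energy, a move of 0.1 kcal/mol. Among 311 counted pairs that 235 reactions of the class form, the median size of a barrier's move is 0.6 kcal/mol, that of a gap's move 0.4 kcal/mol; 0.7 kcal/mol or less holds for eight of ten gaps; 175 of the pairs have a gap that is called in electronic energy: in free energy the order is kept in 148 of these, turned round in none and too close to call in 27; this pair is among those counted. Turning to a further pair of the class, the gap in free energy is estimated as the gap in electronic energy, plus or minus 0.7 kcal/mol in eight cases of ten; a barrier by itself moves by 0.6 kcal/mol in the median, more than a gap (0.4 kcal/mol) but less than twice as far; these numbers are on the change of the kind of energy alone, not on how true the harmonic treatment is. This pair's gap moves by 0.1 kcal/mol, within the 0.7 kcal/mol that eight of ten keep; and the order stands: the lower barrier is the 4-methoxyphenyl member's in electronic energy and in free energy.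

How often such an estimate holds was counted on some computed cases of the class; for further cases it may hold less often.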